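Four bonds carry the step `[CH3:7][CH3:5].[H]/[N:2]=[N:8]\N>>[CH2:7]=[CH2:5].N[NH:8][NH2:2]`. H7-N2 and H5-N8 are the new bonds; C7-H7 and C5-H5 are broken. Ethane, `[CH3:7][CH3:5]`, gives up one hydrogen atom from each of its two carbon atoms, and the two doubly bonded nitrogen atoms of `[H]/[N:2]=[N:8]\N` each take one of them. In the drawn structures C5-C7 rises to a double bond, which leaves `[CH2:7]=[CH2:5]`, and N8-N2 drops to a single bond, which leaves `N[NH:8][NH2:2]`. At the saddle point the reacting atoms H7, C7, C5, H5, N8 and N2 form a ring of six atoms.

The structures tell which bonds change; they do not tell what the exchange costs. How high is the barrier, and by how much does the number move when the level of theory is changed while the structures are kept? A convention is needed before any energy is quoted: barriers are counted from the separated molecules; unless something else is named they are given in electronic energy, in the gas phase, at B3LYP-D3(BJ)/def2-SVP. The saddle point and the minima on both sides were optimised at that level, and every other level enters as a single-point energy on those structures.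

At the geometry's own level the double hydrogen transfer has a barrier of 51.8 kcal/mol in electronic energy above the separated molecules at B3LYP-D3(BJ)/def2-SVP in the gas phase. For the balance between the two sides, the same treatment yields a reaction energy in electronic energy between the separate, relaxed molecules of the two sides at B3LYP-D3(BJ)/def2-SVP in the gas phase that comes to 24.2 kcal/mol.

What happens when the dispersion correction is left out of the level's name and the basis set is retained? The computed result is then a barrier of 55.9 kcal/mol in electronic energy above the separated molecules at B3LYP/def2-SVP//B3LYP-D3(BJ)/def2-SVP in the gas phase. Set against the starting value, in electronic energy in the gas phase, the change from B3LYP-D3(BJ)/def2-SVP to B3LYP/def2-SVP//B3LYP-D3(BJ)/def2-SVP raises the barrier, counted from the separated molecules, by 4.0 kcal/mol. The products and reactants are then separated by a reaction energy in electronic energy between the separate, relaxed molecules of the two sides at B3LYP/def2-SVP//B3LYP-D3(BJ)/def2-SVP in the gas phase that comes to 24.3 kcal/mol.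

The remaining level differs from the geometry's own in both parts of its name. Here the saddle point stands at a barrier of 57.6 kcal/mol in electronic energy above the separated molecules at M06-2X/def2-TZVP//B3LYP-D3(BJ)/def2-SVP in the gas phase. The two sides of the equation show a reaction energy in electronic energy between the separate, relaxed molecules of the two sides at M06-2X/def2-TZVP//B3LYP-D3(BJ)/def2-SVP in the gas phase that comes to 18.8 kcal/mol. As for the barrier relative to the level of the optimisation, in electronic energy in the gas phase, the change from B3LYP-D3(BJ)/def2-SVP to M06-2X/def2-TZVP//B3LYP-D3(BJ)/def2-SVP raises the barrier, counted from the separated molecules, by 5.8 kcal/mol.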